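How high is the barrier of the step `C[N:4]=[N+:9]=[N-:2].c1coc(C[C:8]#[CH:7])n1>>C[n:4]1[n:9][n:2][cH:7][c:8]1Cc1ncco1`, and how far does that barrier differ from level to level on one set of structures?

Two bonds have to be made, N4-C8 and N2-C7, and no bond has to break outright. The bonds N4-N9, N9-N2 and C8-C7 remain as links of the five-membered ring of the product, which also holds the two new bonds. N4 carries the methyl group, C8 carries the methylene group bearing the oxazole ring, and C7 keeps its hydrogen. The step drawn here, read from left to right, is a 1,3-dipolar cycloaddition of an azide to an alkyne. At the saddle point the reacting atoms form a ring of five atoms. The saddle point and the minima on both sides were optimised at B3LYP-D3(BJ)/def2-SVP in the gas phase, and every other level is a single point on those structures. How high is the barrier at each level, and what reaction energy does each level give? By how much does each barrier differ from the one at the geometry's own level?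

Unless something else is named, an energy here is an electronic energy at B3LYP-D3(BJ)/def2-SVP in the gas phase and a barrier is counted from the separated molecules. On that convention the step has a barrier of 10.9 kcal/mol above the separated molecules, in electronic energy at B3LYP-D3(BJ)/def2-SVP in the gas phase. A first single point on the same structures gives a barrier of 17.5 kcal/mol above the separated molecules, in electronic energy at B3LYP/def2-SVP//B3LYP-D3(BJ)/def2-SVP in the gas phase. A second, with another functional and another basis set, comes to a barrier of 17.4 kcal/mol above the separated molecules, in electronic energy at M06-2X/6-311+G(d,p)//B3LYP-D3(BJ)/def2-SVP in the gas phase. A third, with another functional again on the basis set of the geometry, arrives at a barrier of 14.8 kcal/mol above the separated molecules, in electronic energy at ωB97X-D/def2-SVP//B3LYP-D3(BJ)/def2-SVP in the gas phase. A fourth keeps that functional and changes the basis set, and it delivers a barrier of 19.7 kcal/mol above the separated molecules, in electronic energy at ωB97X-D/def2-TZVP//B3LYP-D3(BJ)/def2-SVP in the gas phase.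

Now the whole step, from one side of the drawn reaction to the other. The geometry's own level assigns it a -78.2 kcal/mol reaction energy between the separate, relaxed molecules of the two sides, in electronic energy at B3LYP-D3(BJ)/def2-SVP in the gas phase. The first single point has a -71.8 kcal/mol reaction energy between the separate, relaxed molecules of the two sides, in electronic energy at B3LYP/def2-SVP//B3LYP-D3(BJ)/def2-SVP in the gas phase. The second comes to a -77.0 kcal/mol reaction energy between the separate, relaxed molecules of the two sides, in electronic energy at M06-2X/6-311+G(d,p)//B3LYP-D3(BJ)/def2-SVP in the gas phase. The third gives a -85.0 kcal/mol reaction energy between the separate, relaxed molecules of the two sides, in electronic energy at ωB97X-D/def2-SVP//B3LYP-D3(BJ)/def2-SVP in the gas phase. The fourth arrives at a -76.5 kcal/mol reaction energy between the separate, relaxed molecules of the two sides, in electronic energy at ωB97X-D/def2-TZVP//B3LYP-D3(BJ)/def2-SVP in the gas phase.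

That leaves the shifts of the barrier, taken in the same order of levels. At B3LYP-D3(BJ)/def2-SVP, in electronic energy, the D3(BJ) dispersion term lowers the barrier, counted from the separated molecules, by 6.6 kcal/mol. For the second single point, with B3LYP-D3(BJ)/def2-SVP as the reference, M06-2X/6-311+G(d,p)//B3LYP-D3(BJ)/def2-SVP gives a barrier, counted from the separated molecules, that is 6.5 kcal/mol higher, in electronic energy in the gas phase. For the third, with B3LYP-D3(BJ)/def2-SVP as the reference, ωB97X-D/def2-SVP//B3LYP-D3(BJ)/def2-SVP gives a barrier, counted from the separated molecules, that is 3.9 kcal/mol higher, in electronic energy in the gas phase. For the fourth, with B3LYP-D3(BJ)/def2-SVP as the reference, ωB97X-D/def2-TZVP//B3LYP-D3(BJ)/def2-SVP gives a barrier, counted from the separated molecules, that is 8.8 kcal/mol higher, in electronic energy in the gas phase.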